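The methyl member runs as `C[N+:1](=[CH2:6])[N-:3]C(=O)C(F)(F)F.C[CH:4]=[CH2:8]>>C[N:1]1[CH2:6][C@@H:4](C)[CH2:8][N:3]1C(=O)C(F)(F)F`, and the trifluoroacetyl member runs as `C[N+:1](=[CH2:6])[N-:3]C(=O)C(F)(F)F.O=C(C(F)(F)F)[CH:4]=[CH2:8]>>C[N:1]1[CH2:6][C@H:4](C(=O)C(F)(F)F)[CH2:8][N:3]1C(=O)C(F)(F)F`.

Read from left to right, both reactions drawn here are of one class: each is a 1,3-dipolar cycloaddition of an azomethine imine to an alkene.

Both members start from the same azomethine imine. Its central atom, N1, carries a methyl group and a formal positive charge. N1 is doubly bonded to the methylene carbon C6 and singly bonded to N3, which carries a formal negative charge and a trifluoroacetyl group. The partner in each reaction is a terminal alkene: its methylene carbon C8 is doubly bonded to C4, and C4 bears one hydrogen and one substituent. In both members two bonds form, C6-C4 and N3-C8. As drawn, no bond breaks. C6-N1 drops to a single bond, and C4-C8 drops to a single bond. The one group that is changed stands on C4: a methyl group in the methyl member, and a trifluoroacetyl group, attached through its carbonyl carbon, in the trifluoroacetyl member. C4 is therefore itself a reacting atom, one end of the new bond C6-C4. The trifluoroacetyl group on N3 is present in both members and is separate from the group on C4. Each product is a neutral, saturated five-membered ring with two adjacent nitrogen atoms and three carbon atoms. Around that ring the atoms run N1, C6, C4, C8, N3, and C4 stands between the two methylene carbons.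

A gap is called only where it is larger than 1.0 kcal/mol; the energies at both levels rest on the geometries optimised at B3LYP-D3(BJ)/def2-SVP; every barrier below is an electronic energy in the gas phase; the two barriers have the same kind of zero: the separated molecules.

At M06-2X/def2-TZVP, the methyl member has a barrier of 13.4 kcal/mol and the trifluoroacetyl member one of 2.4 kcal/mol: the trifluoroacetyl member has the lower barrier, by 11.0 kcal/mol.

For the methyl member the barrier at ωB97M-V/def2-TZVP is 13.1 kcal/mol, for the trifluoroacetyl member it is 2.0 kcal/mol; between the two lies a gap of 11.1 kcal/mol, the trifluoroacetyl member being the lower.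

Between M06-2X/def2-TZVP and ωB97M-V/def2-TZVP the two barriers move by -0.3 kcal/mol (the methyl member) and -0.4 kcal/mol (the trifluoroacetyl member); the gap between the two, counted as the trifluoroacetyl member's barrier less the methyl member's, changes from -11.0 kcal/mol to -11.1 kcal/mol, by 0.1 kcal/mol.

Taking the counted pairs of the class together, 242 pairs of 267 reactions, by size, the median move is 0.7 kcal/mol for a barrier and 0.2 kcal/mol for a gap, and eight gaps of ten move by 0.4 kcal/mol or less; taken over the 189 pairs whose gap is called at M06-2X/def2-TZVP: the same order at ωB97M-V/def2-TZVP in 182, the other order in none, too close to call in 7; this pair is among those counted.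

As for a further pair of this class, what the gap is at M06-2X/def2-TZVP serves as the estimate at ωB97M-V/def2-TZVP, and eight of ten stay within 0.4 kcal/mol of that; against a gap's 0.2 kcal/mol, a barrier's own median move is 0.7 kcal/mol: twice as much or more; what is counted is what the change of level does to a pair's gap, not the error of either level.

For this pair the gap's move is 0.1 kcal/mol: within the 0.4 kcal/mol that covers eight cases of ten; the trifluoroacetyl member has the lower barrier at M06-2X/def2-TZVP and at ωB97M-V/def2-TZVP alike: the order holds.

How often such an estimate holds was counted on some computed cases of the class; for further cases it may hold less often.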